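Which groups sit on or next to the reacting atoms of `[CH:1]#[N+:3][S-:6].C[C:9](C)=[CH:7]c1ccncc1>>C[C:9]1(C)[S:6][N:3]=[CH:1][C@@H:7]1c1ccncc1`?

As drawn, from left to right, this step is a 1,3-dipolar cycloaddition of a nitrile sulfide to an alkene.

What does the nitrile sulfide bring? The nitrile sulfide `[CH:1]#[N+:3][S-:6]` is a chain of three heavy atoms. C1 carries one hydrogen and a triple bond to N3. N3 carries a formal positive charge and a single bond to S6. S6 ends the chain and carries a formal negative charge. The two ends of the chain, C1 and S6, are the atoms that take up new bonds.

What does the alkene bring? In `C[C:9](C)=[CH:7]c1ccncc1` the double bond runs between C7 and C9. C9 carries two methyl groups. C7 carries one hydrogen and a pyridine ring. That ring has six members, five carbons and one nitrogen, and it is joined to C7 through the carbon across from its nitrogen.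

Which atoms pair up? As drawn, C1 joins C7 and S6 joins C9, so two bonds form: C1-C7 and S6-C9. The hydrogen-bearing end of the chain meets the alkene carbon with the pyridine ring, and the sulfur end meets the carbon with the two methyl groups.

Which drawn bonds change their order? C1-N3 drops to a double bond. C7-C9 drops to a single bond.

What is new in the product? The product `C[C:9]1(C)[S:6][N:3]=[CH:1][C@@H:7]1c1ccncc1` holds a new five-membered ring of S6, N3, C1, C7 and C9. C9 now bears S6 beside its two methyl groups, C7 bears C1 beside its hydrogen and pyridine ring, and the formal charges on N3 and S6 are gone.

Gas phase, electronic energies, barriers from the separated molecules; the geometries come from B3LYP-D3(BJ)/def2-SVP. This step's barrier reads 11.4 kcal/mol at M06-2X/def2-TZVP and 10.0 kcal/mol at ωB97M-V/def2-TZVP, a move by -1.4 kcal/mol. In its class, 453 steps computed alike, the same change comes to -1.4 kcal/mol in the median and to between -2.0 kcal/mol and -0.9 kcal/mol in eight of ten: this step lies inside that span. What to allow for on a next step of this class computed alike: 0.6 kcal/mol around the barrier at M06-2X/def2-TZVP with the class's median added, as in eight of ten or more of these steps. For this step the sum is 10.0 kcal/mol and the barrier at ωB97M-V/def2-TZVP 10.0 kcal/mol: 0.0 kcal/mol apart, within the allowance.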